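In `N#[C:2][NH:6]C/[CH:8]=[C:7](\N)O` the nitrogen N6 carries a hydrogen, the cyano carbon C2 and a methylene group. That methylene group is joined to C8, one end of a carbon-carbon double bond. The other end, C7, bears an amino group and a hydroxyl group. In `N#[C:2][C:7](N)(O)[CH:8]1C[NH:6]1` the cyano group sits on C7, next to the amino and hydroxyl groups, and N6, the methylene carbon and C8 make a ring of three atoms.

Which bonds must change to get from one drawing to the other? C7-C2 forms, N6-C8 forms, and N6-C2 breaks. C7-C8 drops to a single bond. At the transition state the reacting atoms C2, N6, C8 and C7 form a ring of four atoms.

What would one expect from the drawings alone? The forecaster mistakenly reasoned that the amino and hydroxyl groups make C7 the nucleophilic end of the double bond, when these donors in fact make C8 the nucleophilic end. It reasoned that the cyano nitrogen pulls density away from C2, so that an attack of C7 on C2 should open the path. The bond from N6 to C2 was expected to lengthen and break only once the new carbon-carbon bond is forming, and the freed nitrogen should then close onto C8. The forecaster pictured two stages through one saddle point. It thought that the loss of conjugation and the three-membered ring should place the product above the reactant, so that the transition state should come late and look like the product. The forecaster judged that breaking a nitrogen-carbon bond while closing a small ring with no outside help should cost a good deal of energy, and it named a figure for that cost.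

Two conventions are needed to follow the path. On the energies, what follows is electronic energy at B3LYP-D3(BJ)/def2-SVP in the gas phase wherever nothing else is named, with each barrier counted from the minimum at the reactant end of the path. On the bonds, by bond order is meant the Wiberg bond order in the IAO basis.

Where do the four reacting atoms stand at the reactant end of the stretch? There, at 2% of the stretch of the path in which the bonds change the electronic energy at B3LYP-D3(BJ)/def2-SVP in the gas phase is 35.6 kcal/mol above the minimum at the reactant end of the path, with C7-C2 at 2.20 Å (bond order 0.11), N6-C8 at 2.21 Å (0.03), N6-C2 at 1.35 Å (1.18).

Where along this stretch is the top? The transition state lies at 51% of the stretch of the path in which the bonds change. On its position, the blind forecast that the transition state would be late does not hold: judged by how far the bond changes have come, the transition state is central.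

How high is the top? The path passes over a barrier in electronic energy above the minimum at the reactant end of the path at B3LYP-D3(BJ)/def2-SVP in the gas phase that comes to 77.7 kcal/mol. A single-point energy on the same geometries yields a barrier in electronic energy above the minimum at the reactant end of the path at ωB97M-V/def2-TZVP//B3LYP-D3(BJ)/def2-SVP in the gas phase that comes to 76.5 kcal/mol. Set against these heights, the blind forecast of 48.0 kcal/mol for the barrier in electronic energy above the minimum at the reactant end of the path at B3LYP-D3(BJ)/def2-SVP in the gas phase was 29.7 kcal/mol too low.

In what sequence do the bonds change? For the two new bonds, along the path C7-C2 changes before N6-C8. The midpoints locate each bond on the stretch: C7-C2 reaches half of its change at 30% of the stretch of the path in which the bonds change, N6-C8 reaches half of its change at 48% of that stretch, and N6-C2 reaches half of its change at 64% of that stretch. The forecast that N6 would be freed from C2 and then close onto C8 does not hold: N6-C8 reaches its midpoint before N6-C2. As to the carbon-carbon bond and the bond that breaks, the blind forecast that C7-C2 would change before N6-C2 along the path holds: along the path N6-C2 lags behind C7-C2.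

Does the path divide into separate parts? The forecast that the path would run in two stages does not hold: the path has a single stage.

What remains to look at is the product end, where the cyano group has moved and the small ring is closed: at 99% of the stretch of the path in which the bonds change the electronic energy at B3LYP-D3(BJ)/def2-SVP in the gas phase is 40.5 kcal/mol above the minimum at the reactant end of the path, with C7-C2 at 1.50 Å (bond order 0.96), N6-C8 at 1.47 Å (0.96), N6-C2 at 2.08 Å (0.14).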